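Where between the open cation and the finished ring does the saddle point of this closure lie? The reaction as drawn is `C[C+]([CH:9]=[CH2:7])/[CH:4]=[CH:8]/Cl>>CC1=[CH:4][C@@H:8](Cl)[CH2:7][CH+:9]1`. As drawn, from left to right, this step is a 4 pi electrocyclic ring closure of a pentadienyl cation.

Start with the drawing. The carbon with the formal positive charge carries a methyl group and two arms. One arm is a vinyl group, with C9 attached to that carbon and C7 as its methylene end. The other arm runs through C4 to C8, and C8 carries the chlorine. The product as drawn holds a five-membered ring.

Which bonds have to change? One new bond forms, C7-C8, and no bond breaks. C7-C9 drops to a single bond, and C4-C8 drops to a single bond as well. In the drawn product, C4 is double-bonded to the carbon with the methyl group, the formal positive charge stands on C9, and C8 carries hydrogen and chlorine.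

How close have the two ends come at the saddle point? The optimised structure has C7-C8 at 2.10 Å at the transition state, set against C7-C8 at 1.54 Å at the product end of the path. For the bonding picture, by bond order is meant the Wiberg bond order in the IAO basis, by charge the IAO charge, at B3LYP-D3(BJ)/def2-SVP. The transition state carries a C7-C8 bond order of 0.43 at the transition state, a C7-C9 bond order of 1.44 and a C4-C8 bond order of 1.30. C7-C8 stands at 41% of its change in bond order. That places the structure on the path: the saddle point is central, and along the path the bonds change in one stage.

Do the two carbons that join change in charge on the way there? The calculation assigns a charge of -0.16 e on C7 at the reactant end of the path and a charge of -0.19 e on C7 at the transition state. The chlorine-bearing end has a charge of -0.04 e on C8 at the reactant end of the path and a charge of -0.07 e on C8 at the transition state.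

Now the energy. How high is the climb to that structure? For all that comes next, unless something else is named, an energy here is an electronic energy at ωB97M-V/def2-TZVP on geometries from B3LYP-D3(BJ)/def2-SVP in the gas phase, and a barrier is counted from the minimum at the reactant end of the path. This closure has a barrier of 9.5 kcal/mol in electronic energy above the minimum at the reactant end of the path at ωB97M-V/def2-TZVP//B3LYP-D3(BJ)/def2-SVP in the gas phase.

What does a surrounding medium do to the climb? Going from the gas phase to the SMD (solvation model based on density) continuum model of acetonitrile at B3LYP-D3(BJ)/def2-SVP, in electronic energy, lowers the barrier, counted from the reactant at its lowest located minimum, by 3.4 kcal/mol. With a medium of another kind, going from the gas phase to the SMD (solvation model based on density) continuum model of toluene at B3LYP-D3(BJ)/def2-SVP, in electronic energy, lowers the barrier, counted from the reactant at its lowest located minimum, by 2.1 kcal/mol.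

And where does the step end, once the ring has closed? The path from the open cation to the ring cation comes with a -10.3 kcal/mol reaction energy in electronic energy between the minima at the two ends of the path at ωB97M-V/def2-TZVP//B3LYP-D3(BJ)/def2-SVP in the gas phase.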